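Student: Can you walk me through what happens in `C[C:8]1=[CH:3][CH:5]=[C:9](c2ccco2)[CH2:12][CH2:11]1.[CH:13]#[CH:7]>>C[c:8]1[cH:3][cH:5][c:9](-c2ccco2)[cH:12][cH:11]1.[CH2:13]=[CH2:7]`?

Tutor: Start with the bonds that have to be made and broken. H12-C13 and H11-C7 have to form, and H12-C12 and C11-H11 have to break.

The left-hand molecule is `C[C:8]1=[CH:3][CH:5]=[C:9](c2ccco2)[CH2:12][CH2:11]1`, with a six-membered ring that bears a methyl group and a furan ring. The methyl group stands on C8 and the furan ring on C9, and these two carbons lie across the ring from each other. C12 and C11 are neighbouring ring carbons, and each gives up one hydrogen: H12 from C12, H11 from C11. The partner is `[CH:13]#[CH:7]`, and its carbons C13 and C7 each take one: H12 goes to C13, H11 to C7.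

On the right of the arrow, the six-membered ring is a benzene ring, `C[c:8]1[cH:3][cH:5][c:9](-c2ccco2)[cH:12][cH:11]1`, and the partner has become `[CH2:13]=[CH2:7]`. C13-C7 is drawn triple on the left and double on the right. C12-C11 is drawn single on the left and is part of the benzene ring on the right.

The step drawn here, read from left to right, is a transfer of two hydrogens from a cyclohexadiene to an alkyne, drawn as one step.

Now for the path itself, and first a word on the numbers. What follows is electronic energy at B3LYP-D3(BJ)/def2-SVP in the gas phase, with each barrier counted from the complex of the two partners, wherever nothing else is named. The bond orders are of Wiberg's kind, in the IAO basis.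

The atoms to watch are H12 and H11, each with its old and its new carbon: once 6% of the stretch of the path in which the bonds change lies behind, the electronic energy at B3LYP-D3(BJ)/def2-SVP in the gas phase has come to 14.2 kcal/mol above the complex of the two partners; H12-C13 measures 1.89 Å (bond order 0.06), H11-C7 measures 1.90 Å (0.06), H12-C12 measures 1.10 Å (0.88), C11-H11 measures 1.10 Å (0.88).

Where does the transition state lie? The transition state comes at 49% of the stretch of the path in which the bonds change. The climb to it comes out as a 26.9 kcal/mol barrier above the complex of the two partners, in electronic energy at B3LYP-D3(BJ)/def2-SVP in the gas phase. Beside that figure stands a 36.1 kcal/mol barrier above the complex of the two partners, in electronic energy at ωB97M-V/def2-TZVP//B3LYP-D3(BJ)/def2-SVP in the gas phase.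

How far have the four bonds come at that saddle point? At the transition state the four forming and breaking bonds stand, on average, at 34% of their change in bond order; under 40% counts as early and over 60% as late, so it is early; the per cent of the stretch measures something else, the place on the way. And how do the four stand against one another there? At the transition state, H12-C13, H11-C7, H12-C12 and C11-H11 are about equally far along.

Now take the bonds in pairs. Do the two forming bonds, H12-C13 and H11-C7, change together or one after the other? Along the path H11-C7 and H12-C13 change together. And the two breaking bonds, H12-C12 and C11-H11? Along the path H12-C12 and C11-H11 change together. The path has a single stage.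

Come back now to H12 and H11, and look at C13 and C7 as their new neighbours: once 96% of the stretch of the path in which the bonds change lies behind, the electronic energy at B3LYP-D3(BJ)/def2-SVP in the gas phase has come to 29.5 kcal/mol below the complex of the two partners; H12-C13 measures 1.08 Å (bond order 0.89), H11-C7 measures 1.09 Å (0.90), H12-C12 measures 1.82 Å (0.05), C11-H11 measures 1.84 Å (0.05).

The point at 96% of that stretch is not the path's end: its energy stands 22.5 kcal/mol above the minimum at the product end of the path. The calculation gives a reaction energy that comes to -52.0 kcal/mol between the minima at the two ends of the path, in electronic energy at B3LYP-D3(BJ)/def2-SVP in the gas phase.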